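`CC(=O)OC[C:7](=[O:9])[CH:5]=[C:6]=[O:3].[CH:4]#[CH:1]>>CC(=O)OC[c:7]1[o:9][cH:4][cH:1][c:6](=[O:3])[cH:5]1`

`c1ccc([C:7]([CH:5]=[C:6]=[O:3])=[O:9])cc1.[CH:4]#[CH:1]>>c1ccc(-[c:7]2[cH:5][c:6](=[O:3])[cH:1][cH:4][o:9]2)cc1`

Taken from left to right as drawn, the one reaction is a [4+2] cycloaddition of an alpha-oxoketene with an alkyne to a 4H-pyran-4-one and so is the other.

The acetoxymethyl member and the phenyl member share one reacting frame with the same atom labels. On the left-hand side of each stand two molecules: an alpha-oxoketene, whose ketene unit O3, C6, C5 is joined through C5 to the ketone carbon C7 with its oxygen O9, and the alkyne, with its carbons C4 and C1. On the right-hand side of each stands one molecule, with a six-membered ring running O9, C4, C1, C6, C5, C7 and back to O9, and with O3 as a ketone oxygen on C6.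

The right-hand side has two bonds that the left-hand side lacks: O9-C4 and C6-C1. No pair of atoms bonded on the left-hand side is parted on the right-hand side. As drawn, O9-C7 drops to a single bond, C5-C6 drops to a single bond, C7-C5 rises to a double bond, and the triple bond C4-C1 becomes a double bond.

The one group that is changed stands on C7: acetoxymethyl in the acetoxymethyl member, phenyl in the phenyl member. On the left-hand side it sits on the ketone carbon, on the right-hand side on the ring carbon between O9 and C5. On both sides it sits directly on an atom whose bonds change.

Reaction energies are ranked with their signs, the more negative being the lower, and not ranked at 1.0 kcal/mol or less apart; reactants and products keep their gas-phase structures, and the solvent model is applied to these in a single-point calculation; neither the kind of energy nor the level changes: each number is an electronic reaction energy at B3LYP-D3(BJ)/def2-SVP; a reaction energy is, for both members, the difference between the separate, relaxed molecules of the two sides, left-hand side subtracted from right-hand side.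

In the gas phase the reaction energy of the acetoxymethyl member is -61.4 kcal/mol and that of the phenyl member -64.4 kcal/mol; the two differ by 3.0 kcal/mol, with the phenyl member the lower.

In a conductor-like polarizable continuum model of acetonitrile the acetoxymethyl member shows a reaction energy of -61.0 kcal/mol, the phenyl member one of -63.3 kcal/mol; the two differ by 2.3 kcal/mol, with the phenyl member the lower.

Subtracting the acetoxymethyl member's reaction energy from the phenyl member's gives the energy of a formal exchange: the phenyl member's reaction forwards, the acetoxymethyl member's backwards.

The acetoxymethyl member's reaction energy shifts by +0.4 kcal/mol between the gas phase and the conductor-like model of acetonitrile; the phenyl member's shifts by +1.1 kcal/mol; with its sign, the difference is -3.0 kcal/mol before and -2.3 kcal/mol after the change, 0.7 kcal/mol apart.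

For 333 pairs from 229 reactions of the class, one reaction energy shifts by 0.9 kcal/mol and a pair's difference by 0.4 kcal/mol (median sizes); in eight pairs out of ten the difference changes by 1.1 kcal/mol at most; a lower member is named in the gas phase in 217 pairs; in the conductor-like model of acetonitrile that member stays lower in 196, gives way in 1, and the call is too close in 20; this pair was itself counted.

For one more pair from the class, the difference in the gas phase is kept as the estimate in the conductor-like model of acetonitrile, with 1.1 kcal/mol either way covering eight cases out of ten; of the 217 ranked pairs the ranking survives in 196; single reaction energies are shifted at least twice as much, 0.9 kcal/mol against 0.4 kcal/mol in the median; agreement between the two settings is counted; the accuracy of the continuum model is a separate matter.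

Carried over unchanged, this pair's difference would be off by 0.7 kcal/mol, within the 1.1 kcal/mol allowed; and the phenyl member keeps the lower reaction energy from the gas phase to the conductor-like model of acetonitrile.

How often such an estimate holds was counted on some computed cases of the class; for further cases it may hold less often.

B3LYP-D3(BJ)/def2-SVP puts the gas-phase reaction energies too low: on the same geometries ωB97M-V/def2-TZVP gives -56.4 kcal/mol for the acetoxymethyl member and -57.0 kcal/mol for the phenyl member. By those values the two reaction energies are too close to rank. In acetonitrile, by the same solvent shifts as above, they become -56.0 kcal/mol for the acetoxymethyl member and -55.9 kcal/mol for the phenyl member, so there the two reaction energies are too close to rank.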